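`O=[C:3]=[CH:4]F.CC(C)OC[CH:5]=[O:6]>>CC(C)OC[C@@H:5]1[C@@H:4](F)[C:3](=O)[O:6]1`

`O=[C:3]=[CH:4]Cl.CC(C)OC[CH:5]=[O:6]>>CC(C)OC[C@@H:5]1[C@@H:4](Cl)[C:3](=O)[O:6]1`

The two reactions shown share their class: either one, taken from left to right as drawn, is a [2+2] cycloaddition of a ketene with a carbonyl compound to a beta-lactone.

The single change between the two structures: the halogen on C4, fluorine in the fluoro member, chlorine in the chloro member. The left-hand side of each member holds two separate molecules. One is the halogenated ketene: C3 carries the terminal oxygen and is doubly bonded to C4, and C4 carries a hydrogen and the halogen. The other is the aldehyde, the same molecule in both members: C5 is doubly bonded to O6 and carries a hydrogen and a methylene linked to the isopropoxy group. The right-hand side of each member is one molecule, the beta-lactone. Its ring has four members, three carbons and one oxygen. Two bonds form, for both members alike: C4-C5 and C3-O6. The double bonds of the left-hand side between those atoms are gone: C4-C3 drops to a single bond, and C5-O6 drops to a single bond. The halogen sits directly on C4, an atom whose bonds change, on both sides. On the right-hand side, C4 is a ring carbon between C3 and C5.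

Structures are not part of the comparison: reactants and products are those optimised at B3LYP-D3(BJ)/def2-SVP for both levels; right-hand side less left-hand side, taken between the separate, relaxed molecules of the two sides: that is either member's reaction energy; only the level changes; the reaction energies stay electronic and in the gas phase; which member has the lower, that is the more negative, reaction energy is said only for differences above 1.0 kcal/mol.

At B3LYP/def2-SVP, -42.8 kcal/mol is computed as the reaction energy of the fluoro member, -35.9 kcal/mol as that of the chloro member; the two differ by 6.9 kcal/mol, with the fluoro member the lower.

At B3LYP-D3(BJ)/def2-SVP the reaction energy of the fluoro member is -47.5 kcal/mol and that of the chloro member -40.6 kcal/mol: a difference of 6.9 kcal/mol, and the fluoro member lies lower.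

The chloro member's reaction energy less the fluoro member's equals the energy of an exchange on paper, in which the chloro member's reaction runs forwards and the fluoro member's backwards.

The shifts from B3LYP/def2-SVP to B3LYP-D3(BJ)/def2-SVP are -4.7 kcal/mol (the fluoro member) and -4.7 kcal/mol (the chloro member); the difference is +6.9 kcal/mol both times: unchanged to the tenth.

For 461 pairs from 357 reactions of the class, a reaction energy shifts by 5.4 kcal/mol in the median, a difference by 0.9 kcal/mol (sizes only); eight in ten differences change by 1.5 kcal/mol at most; ranking is possible at B3LYP/def2-SVP for 396 pairs: at B3LYP-D3(BJ)/def2-SVP the ranking comes out the same in 379, opposite in none, too close to call in 17; this pair was itself counted.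

For a pair of the class that was not counted, no correction is applied: the difference at B3LYP/def2-SVP is taken over at B3LYP-D3(BJ)/def2-SVP, and eight times out of ten that misses by 1.5 kcal/mol or less; the ranking is kept in 379 of 396 ranked pairs; single reaction energies are shifted at least twice as much, 5.4 kcal/mol against 0.9 kcal/mol in the median; the counts compare one setting with the other and give no verdict on either level.

The rule holds exactly here: the difference is the same to the tenth at both settings; the ranking is the same both times: the fluoro member lies lower at B3LYP/def2-SVP and at B3LYP-D3(BJ)/def2-SVP.

How often such an estimate holds was counted on some computed cases of the class; for further cases it may hold less often.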